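`C[Si](C)(C)O[C:1]1=[CH:6][CH:4]=[CH:2][C@@H:8]1[SiH3:3]`

C8 carries the silyl group, Si3, plus one hydrogen, and it is the one saturated carbon in the ring of the reactant. Its two ring neighbours differ. C1 holds an oxygen, and that oxygen holds a trimethylsilyl group, so C1 bears a trimethylsilyloxy group and no hydrogen. C2 bears just a hydrogen. The reactant is `C[Si](C)(C)OC1=CC=C[C@@H]1[SiH3]`, with labels `C[Si](C)(C)O[C:1]1=[CH:6][CH:4]=[CH:2][C@@H:8]1[SiH3:3]`. The ring has five carbons and two double bonds. Going round it from C8, the atoms run C1, C6, C4, C2 and back to C8. C8 has four different groups on it, so it is a stereocentre as drawn.

What happens: the silyl group moves from C8 to C2, keeping its three hydrogens. Si3-C8 breaks and Si3-C2 forms. In the same step the double bonds shift round the ring: C2-C4 drops to a single bond and C6-C1 drops to a single bond, while C8-C1 rises to a double bond and C4-C6 rises to a double bond. No hydrogen moves; each ring hydrogen stays on its carbon. The bond from C1 to oxygen and everything in the trimethylsilyl group stay as drawn.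

The product is `C[Si](C)(C)OC1=C[C@@H]([SiH3])C=C1`, with labels `C[Si](C)(C)O[C:1]1=[CH:8][C@@H:2]([SiH3:3])[CH:4]=[CH:6]1`. It is again a ring of five carbons with two double bonds and one saturated carbon, but that carbon is now C2, which holds the silyl group and one hydrogen and is the stereocentre of the product. C8 keeps its one hydrogen, has lost its silicon and now stands between C1 and C2. C1 still bears the trimethylsilyloxy group. In the reactant the silyl-bearing carbon is bonded directly to C1; in the product C8 separates the two. C4 and C6 each keep one hydrogen.

43 reactions that we have computed ourselves make up a card of this reaction's class: each, as drawn, a [1,5]-sigmatropic shift of a silyl group around a cyclopentadiene ring, each with a path that joins its two ends; all of them are computed here along the path that moves the silyl group from the saturated ring carbon to the neighbouring ring carbon on the side away from the ring's other group, and start from a 5-(dimethylsilyl)cyclopentadiene with a group at position 1, a 5-silylcyclopentadiene with a group at position 1 or a 5-(trimethylsilyl)cyclopentadiene with a group at position 1. Energies are electronic energies at ωB97M-V/def2-TZVP//B3LYP-D3(BJ)/def2-SVP in the gas phase; a barrier counts from the minimum at the reactant end of the path. Eight of ten barriers of the card lie between 12.3 kcal/mol and 14.3 kcal/mol; the median is 12.8 kcal/mol. Tried on its own members, each left out in turn, the median of the others misses the calculated barrier by 0.7 kcal/mol on the mean; 91% of these estimates lie within two kcal/mol. The card's estimate for this reaction, made without it, comes to 12.8 kcal/mol. Computed for this reaction itself, the barrier is 14.5 kcal/mol. Among the card's barriers this one lies over the upper end of the span that holds eight of ten. The estimate missed by 1.7 kcal/mol, too low; that is larger than the card's mean error of 0.7 kcal/mol. At the saddle point, Si3-C2 measures 2.14 Å to 2.20 Å in eight of ten of the card's reactions, 2.15 Å by the card's estimate and 2.12 Å in the calculation; Si3-C8 measures 2.14 Å to 2.19 Å in eight of ten of the card's reactions, 2.16 Å by the card's estimate and 2.14 Å in the calculation. Judged by how far the bond changes have come, the transition state is central.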